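Which bonds change in `Cl[CH2:6][C:9]([CH:2]=[N+:3]=[N-:1])=[O:5]>>[N:1]#[N:3].Cl[CH2:6][CH:2]=[C:9]=[O:5]`, and how high is the barrier of this step?

The carbonyl carbon C9 carries three groups as drawn: the oxygen O5 by a double bond, the chloromethyl carbon C6, and the diazo carbon C2. C6 bears two hydrogens and the chlorine atom. C2 bears one hydrogen and begins the diazo unit, a chain of three atoms, C2, N3 and N1, linked by two double bonds. N3 carries a formal positive charge and the terminal N1 a formal negative charge, which leaves the reactant neutral overall: a chlorinated diazo ketone, with no ring in it.

As drawn, from left to right, this step is a Wolff rearrangement.

One molecule gives two here: molecular nitrogen, `[N:1]#[N:3]`, and a ketene, `[O:5]=[C:9]=[CH:2][CH2:6]Cl`. The labels on the two sides show that two bonds break and one forms. C2-N3 breaks, and N3 and N1 stand apart as a separate diatomic molecule, in which N3-N1 rises to a triple bond and both formal charges are gone. C6-C9 breaks as well, so the chloromethyl group parts from the carbonyl carbon that held it. C6-C2 forms, and this new bond places the chloromethyl group on the former diazo carbon. C9-C2 rises to a double bond. The chlorine stays on C6 and the hydrogen stays on C2. In the ketene, C9 now bears two double bonds, to C2 and to O5, and C2 bears the hydrogen and the chloromethyl group.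

Counted from the reactant at its lowest located minimum; in this class one molecule passes through the saddle point; all at B3LYP-D3(BJ)/def2-SVP, geometries and harmonic frequencies too, as an ideal gas at 298.15 K and 1 atm. Added here are the changes in zero-point energy and thermal enthalpy and the entropy term, which is minus the temperature times the change in entropy. This reaction's barrier: 49.0 kcal/mol in electronic energy, 43.6 kcal/mol in free energy; the correction is -5.4 kcal/mol. The entropy term alone comes to -2.4 kcal/mol: a single molecule keeps its translation and nearly all its rotation on the way to the saddle point. Over 104 counted reactions of the class: a median of -4.9 kcal/mol, -5.6 kcal/mol to -3.6 kcal/mol for four in five; here it lies inside that range. Among these reactions a correction of -4.9 kcal/mol brought the electronic barrier to the one in free energy, within a margin of 1.3 kcal/mol, in at least four cases in five. Here: 49.0 kcal/mol less 4.9 kcal/mol leaves 44.1 kcal/mol, against 43.6 kcal/mol computed: 0.5 kcal/mol apart, inside the margin. On the same geometries the more reliable ωB97M-V/def2-TZVP gives this step an electronic barrier of 38.0 kcal/mol.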